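In the reaction `CS(=O)(=O)[C:2]([CH:9]=[CH2:8])=[CH2:4].COCC[CH:1]=[O:5]>>COCC[C@@H:1]1[CH2:8][CH:9]=[C:2](S(C)(=O)=O)[CH2:4][O:5]1`, C2 carries a methylsulfonyl group and is bonded to C4, a terminal methylene, and to C9, whose double bond runs to the terminal methylene C8. The aldehyde carbon C1 carries a methoxyethyl chain, and its double bond runs to O5. Two bonds form, C8-C1 and C4-O5. C9-C2 rises to a double bond, while C8-C9, C2-C4 and C1-O5 each drop to a single bond. The product is a six-membered ring containing O5, with the sulfonyl group still on C2. As drawn, from left to right, this step is a hetero-Diels-Alder reaction of a diene with a heterodienophile. At the transition state the reacting atoms form a ring of six atoms, and its shape is endo.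

How high is that saddle point above the two starting molecules? And how far does the answer move from one kind of energy to the next? Unless something else is named, barriers are counted from the separated molecules and given in electronic energy, in the gas phase, at ωB97M-V/def2-TZVP//B3LYP-D3(BJ)/def2-SVP. On this footing the calculation finds a barrier that comes to 22.6 kcal/mol above the separated molecules, in electronic energy at ωB97M-V/def2-TZVP//B3LYP-D3(BJ)/def2-SVP in the gas phase. The vibrations enter through the next quantity, which brings a barrier that comes to 25.2 kcal/mol above the separated molecules, in electronic energy with zero-point energy at ωB97M-V/def2-TZVP//B3LYP-D3(BJ)/def2-SVP in the gas phase. Enthalpy is the following entry, with a barrier that comes to 24.3 kcal/mol above the separated molecules, in enthalpy at ωB97M-V/def2-TZVP//B3LYP-D3(BJ)/def2-SVP in the gas phase.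

The free energy of activation is the difference in Gibbs free energy between the transition state and the separated reactants, at a stated temperature and standard state. The harmonic treatment yields a barrier that comes to 39.0 kcal/mol above the separated molecules, in free energy (harmonic, 1 atm) at ωB97M-V/def2-TZVP//B3LYP-D3(BJ)/def2-SVP in the gas phase. Treating the low modes after Grimme yields a barrier that comes to 39.9 kcal/mol above the separated molecules, in free energy (low modes after Grimme, 1 atm) at ωB97M-V/def2-TZVP//B3LYP-D3(BJ)/def2-SVP in the gas phase. The standard state is the remaining choice. With the harmonic treatment, the new reference gives a barrier that comes to 37.1 kcal/mol above the separated molecules, in free energy (harmonic, 1 M) at ωB97M-V/def2-TZVP//B3LYP-D3(BJ)/def2-SVP in the gas phase. With the Grimme treatment, it gives a barrier that comes to 38.0 kcal/mol above the separated molecules, in free energy (low modes after Grimme, 1 M) at ωB97M-V/def2-TZVP//B3LYP-D3(BJ)/def2-SVP in the gas phase.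

Where does the step lead? The path has a reaction energy of -22.4 kcal/mol between the minima at the two ends of the path, in electronic energy at ωB97M-V/def2-TZVP//B3LYP-D3(BJ)/def2-SVP in the gas phase. It also has a reaction energy of -16.9 kcal/mol between the minima at the two ends of the path, in electronic energy at B3LYP-D3(BJ)/def2-SVP in the gas phase.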